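Start with what sits on the reacting atoms, as drawn: `Fc1ccccc1[C:7]#[N+:5][O-:6].C1[CH:1]=[CH:2]1>>Fc1ccccc1[C:7]1=[N:5][O:6][C@@H:2]2C[C@H:1]12`. On the left stands the nitrile oxide `[O-:6][N+:5]#[C:7]c1ccccc1F`, with three reacting atoms in a chain: C7, N5 and O6. C7 carries the one substituent of this chain, a fluorophenyl group, bonded to C7 through a ring carbon. The fluorine sits on the ring carbon right next to that one, so it is an ortho fluorine, close to the reacting carbon but attached to none of the reacting atoms. N5 and O6 carry no further group. C7 is joined to N5 by a triple bond, N5 bears a formal plus charge and O6 a formal minus charge. The partner is cyclopropene, `[CH:2]1=[CH:1]C1`, a three-membered ring made of C1, C2 and a methylene carbon. C1 and C2 hold the double bond, each carries one hydrogen, and each is bonded to that same methylene carbon. The alkene therefore has no substituent beyond its own ring. The product on the right of the arrow is `Fc1ccccc1C1=NO[C@@H]2C[C@H]12`.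

As drawn, from left to right, this step is a 1,3-dipolar cycloaddition of a nitrile oxide to an alkene.

Now the bookkeeping, atom by atom. C7 attacks the alkene at C1, and C7-C1 forms. At the other end of the chain, O6 meets C2, and O6-C2 forms. These are the two new bonds, and as drawn no bond breaks. C7-N5 drops to a double bond, and C1-C2 drops to a single bond. O6-N5 is drawn as a single line on both sides of the arrow, and the formal charges on N5 and O6 are gone in the product. At the saddle point the reacting atoms form a ring of five atoms. In the drawn product, a five-membered ring holds C7, N5, O6, C2 and C1 in that order around the ring. The three-membered ring stays in place and shares the C1-C2 bond with the new ring, so the product is a fused bicycle. C7 keeps its fluorophenyl group, and C1 and C2 each keep one hydrogen and are drawn as stereocentres. The methylene carbon takes no direct part in the bond changes.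

How far a bond has come means the share that it has made of its change in Wiberg bond order between the path's two ends; energies are electronic, at B3LYP-D3(BJ)/def2-SVP, in the gas phase, counted from the complex of the two partners. 10.6 kcal/mol up to the saddle point, -62.0 kcal/mol from end to end of the path. The saddle point in numbers: C7-C1 2.27 Å (bond order 0.24) and O6-C2 2.41 Å (bond order 0.18). At the saddle point the two forming bonds have come 21% of their way on the mean; its class, 1,461 steps computed alike, has a median of 26%, with eight of ten from 21% to 31%: this step lies at the lower edge of that span. Up to a reaction energy of -34.6 kcal/mol, their median, these steps make up the more downhill half, with saddle points at a median of 24%; the other half at 29%: in this class the bonds have come less far at the saddle points of the more downhill steps; this step is of the more downhill half. Three classes, computed alike and ordered by their median reaction energies, each with that median and, behind it, the median of how far the bonds have come at its saddle points: this step's class, 1,461 steps: -34.6 kcal/mol, 26%; a [3,3]-sigmatropic rearrangement of an allylic cyanate or thiocyanate to an isocyanate or isothiocyanate, 162 steps: -29.8 kcal/mol, 38%; a [2+2] cycloreversion of a cyclobutanone to a ketene and an alkene, 32 steps: +22.7 kcal/mol, 52%. On the same geometries the more reliable ωB97M-V/def2-TZVP puts this step's reaction energy about 6 kcal/mol lower than B3LYP-D3(BJ)/def2-SVP does, which would make it about -68 kcal/mol. At ωB97M-V/def2-TZVP the median reaction energy for this step's class would be about -45 kcal/mol in place of -34.6 kcal/mol.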